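Which groups sit on the reacting atoms? The drawing answers that: `C/[C:2](c1c(F)c(F)c(F)c(F)c1F)=[S+:9]\[O-:6].C[C:1]#[C:8]Br>>C[C@@:2]1(c2c(F)c(F)c(F)c(F)c2F)[S:9][O:6][C:1](C)=[C:8]1Br`. C2 carries a methyl group and a pentafluorophenyl ring and is joined by a double bond to S9, which holds O6. The alkyne has a methyl group on C1 and a bromine on C8. The step drawn here, read from left to right, is a 1,3-dipolar cycloaddition of a sulfine (a thiocarbonyl oxide) to an alkyne. Two bonds form, C2-C8 and O6-C1, and C2-S9 drops to a single bond. The product has a five-membered ring of C2, S9, O6, C1 and C8, with C2 as a quaternary carbon.

What would one expect before any calculation? The forecaster reasoned that the fluorinated ring should make C2 more electrophilic. The bromine and the methyl group should not activate the triple bond strongly, and the forecaster concluded that the orbital match would be only moderate. The forecaster expected the quaternary centre forming at C2 and the loss of alkyne linearity to push the barrier up compared with a simple terminal alkyne. For the reaction energy the forecaster reasoned that two strong sigma bonds would replace a weak carbon-sulfur pi bond and one pi component of the alkyne. It expected a clearly downhill step. The weak sulfur-oxygen link and the load at the quaternary carbon should temper that release.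

Now the height of the saddle point, and first a convention. Energies are given in electronic energy at ωB97M-V/def2-TZVP//B3LYP-D3(BJ)/def2-SVP in the gas phase, unless something else is named, and a barrier is counted from the separated molecules. The calculation gives a 21.8 kcal/mol barrier in electronic energy above the separated molecules at ωB97M-V/def2-TZVP//B3LYP-D3(BJ)/def2-SVP in the gas phase. The blind forecast of 21.0 kcal/mol for the barrier in electronic energy above the separated molecules at ωB97M-V/def2-TZVP//B3LYP-D3(BJ)/def2-SVP in the gas phase lies 0.8 kcal/mol under the calculated value and counts as a hit.

But is that the barrier, or one kind of barrier among several? What does the zero-point term do? Next comes a 22.9 kcal/mol barrier in electronic energy with zero-point energy above the separated molecules at ωB97M-V/def2-TZVP//B3LYP-D3(BJ)/def2-SVP in the gas phase. The enthalpy of activation is the heat content of the saddle point minus that of the starting molecules, with vibrational and thermal energy counted in. This step has a 22.3 kcal/mol barrier in enthalpy above the separated molecules at ωB97M-V/def2-TZVP//B3LYP-D3(BJ)/def2-SVP in the gas phase. And the free energy? The saddle point then carries a 36.0 kcal/mol barrier in free energy (harmonic, 1 atm) above the separated molecules at ωB97M-V/def2-TZVP//B3LYP-D3(BJ)/def2-SVP in the gas phase. Does the treatment of the low modes matter? Here the step shows a 36.6 kcal/mol barrier in free energy (low modes after Grimme, 1 atm) above the separated molecules at ωB97M-V/def2-TZVP//B3LYP-D3(BJ)/def2-SVP in the gas phase. And the standard state? The two remaining figures are a 34.1 kcal/mol barrier in free energy (harmonic, 1 M) above the separated molecules at ωB97M-V/def2-TZVP//B3LYP-D3(BJ)/def2-SVP in the gas phase and a 34.8 kcal/mol barrier in free energy (low modes after Grimme, 1 M) above the separated molecules at ωB97M-V/def2-TZVP//B3LYP-D3(BJ)/def2-SVP in the gas phase.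

From where should a barrier be counted at all? The separated molecules are one zero. The complex of the two partners is another, and it carries a 28.6 kcal/mol barrier in electronic energy above the complex of the two partners at ωB97M-V/def2-TZVP//B3LYP-D3(BJ)/def2-SVP in the gas phase. In the free-energy count the same zero brings a 32.3 kcal/mol barrier in free energy (harmonic, 1 atm) above the complex of the two partners at ωB97M-V/def2-TZVP//B3LYP-D3(BJ)/def2-SVP in the gas phase. And how far apart do the two zeros lie? Counted from the complex of the two partners the barrier in electronic energy at B3LYP-D3(BJ)/def2-SVP in the gas phase is 9.7 kcal/mol higher than counted from the separated molecules. Keep basis-set superposition in mind: with a double-zeta basis, partners that sit close use each other's basis functions, so the complex and the saddle point both come out a few kcal/mol too low relative to the separated molecules.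

Where does the step lead? The two sides show a -53.6 kcal/mol reaction energy in electronic energy between the separate, relaxed molecules of the two sides at ωB97M-V/def2-TZVP//B3LYP-D3(BJ)/def2-SVP in the gas phase. The blind forecast of -37.0 kcal/mol for the reaction energy in electronic energy between the separate, relaxed molecules of the two sides at ωB97M-V/def2-TZVP//B3LYP-D3(BJ)/def2-SVP in the gas phase lies 16.6 kcal/mol over the calculated value. The path has a -46.8 kcal/mol reaction energy in electronic energy between the minima at the two ends of the path at ωB97M-V/def2-TZVP//B3LYP-D3(BJ)/def2-SVP in the gas phase. The same path shows a -52.7 kcal/mol reaction energy in electronic energy between the minima at the two ends of the path at B3LYP-D3(BJ)/def2-SVP in the gas phase.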